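What sits on the reacting atoms, before anything moves? The step as drawn is `C[B:9](C)[CH2:6]/[CH:5]=[CH:7]/c1ccc(F)cc1>>C[B:9](C)[C@H:7](c1ccc(F)cc1)[CH:5]=[CH2:6]`. B9 carries two methyl groups and is bonded to C6, a methylene carbon. C7 bears a phenyl ring with fluorine para to the chain, and C5 stands between C6 and C7 with one hydrogen. Which bonds must change? B9-C7 forms and B9-C6 breaks, while C6-C5 rises to a double bond and C5-C7 drops to a single bond. The step drawn here, read from left to right, is a 1,3-borotropic shift of an allylboron compound.

What could be said of the climb from the structures alone? The forecaster reasoned that boron with two methyl groups and no donor would keep its vacant orbital available. It pictured a cyclic transition state with boron bridging C6 and C7. The forecaster argued that the electrophilic boron would ease the shift. It judged that partly breaking the conjugation with the ring would cost energy. And the far side of the step? The forecaster reasoned that the product would lose the conjugation of the double bond with the ring. It expected a terminal double bond to weigh against the product as well. It concluded that the step should run uphill.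

How high is the barrier, then, and counted how? First the convention: unless something else is named, an energy here is an electronic energy at ωB97M-V/def2-TZVP on geometries from B3LYP-D3(BJ)/def2-SVP in the gas phase, and a barrier is counted from the reactant at its lowest located minimum. The calculation finds a barrier of 13.1 kcal/mol in electronic energy above the reactant at its lowest located minimum at ωB97M-V/def2-TZVP//B3LYP-D3(BJ)/def2-SVP in the gas phase. The blind forecast of 14.0 kcal/mol for the barrier in electronic energy above the reactant at its lowest located minimum at ωB97M-V/def2-TZVP//B3LYP-D3(BJ)/def2-SVP in the gas phase came out 0.9 kcal/mol too high, which counts as a hit.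

Which kind of energy is meant, though? Zero-point energy is the first thing to ask about. The same saddle point then stands at a barrier of 13.8 kcal/mol in electronic energy with zero-point energy above the reactant at its lowest located minimum at ωB97M-V/def2-TZVP//B3LYP-D3(BJ)/def2-SVP in the gas phase. And enthalpy? Here the answer is a barrier of 12.9 kcal/mol in enthalpy above the reactant at its lowest located minimum at ωB97M-V/def2-TZVP//B3LYP-D3(BJ)/def2-SVP in the gas phase. What of free energy? The harmonic treatment yields a barrier of 16.6 kcal/mol in free energy (harmonic, 1 atm) above the reactant at its lowest located minimum at ωB97M-V/def2-TZVP//B3LYP-D3(BJ)/def2-SVP in the gas phase. The treatment of low modes after Grimme gives each vibration an entropy between that of a harmonic oscillator and that of a free rotor, the softer the vibration the closer to the rotor, while zero-point energy and enthalpy stay harmonic. With that treatment the saddle point stands at a barrier of 15.4 kcal/mol in free energy (low modes after Grimme, 1 atm) above the reactant at its lowest located minimum at ωB97M-V/def2-TZVP//B3LYP-D3(BJ)/def2-SVP in the gas phase. Does the standard state matter? Under the other standard state the harmonic treatment yields a barrier of 16.6 kcal/mol in free energy (harmonic, 1 M) above the reactant at its lowest located minimum at ωB97M-V/def2-TZVP//B3LYP-D3(BJ)/def2-SVP in the gas phase. The low-mode treatment there arrives at a barrier of 15.4 kcal/mol in free energy (low modes after Grimme, 1 M) above the reactant at its lowest located minimum at ωB97M-V/def2-TZVP//B3LYP-D3(BJ)/def2-SVP in the gas phase.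

How much hangs on the level of theory? With the saddle point and the minima on both sides kept as optimised at B3LYP-D3(BJ)/def2-SVP, the barrier in electronic energy above the reactant at its lowest located minimum in the gas phase comes to 16.4 kcal/mol at B3LYP-D3(BJ)/def2-SVP, 11.2 kcal/mol at M06-2X/6-31G(d), 13.3 kcal/mol at ωB97X-D/def2-SVP, 14.4 kcal/mol at ωB97X-D/def2-TZVP and 13.1 kcal/mol at ωB97M-V/def2-TZVP. Against the geometry's own level, going from B3LYP-D3(BJ)/def2-SVP to M06-2X/6-31G(d)//B3LYP-D3(BJ)/def2-SVP, in electronic energy in the gas phase, lowers the barrier, counted from the reactant at its lowest located minimum, by 5.2 kcal/mol. In the same comparison, going from B3LYP-D3(BJ)/def2-SVP to ωB97X-D/def2-SVP//B3LYP-D3(BJ)/def2-SVP, in electronic energy in the gas phase, lowers the barrier, counted from the reactant at its lowest located minimum, by 3.1 kcal/mol. Going from B3LYP-D3(BJ)/def2-SVP to ωB97X-D/def2-TZVP//B3LYP-D3(BJ)/def2-SVP, in electronic energy in the gas phase, lowers the barrier, counted from the reactant at its lowest located minimum, by 2.0 kcal/mol.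

Where does the step lead? The path carries a 6.0 kcal/mol reaction energy in electronic energy between the minima at the two ends of the path at B3LYP-D3(BJ)/def2-SVP in the gas phase. It also carries a 3.9 kcal/mol reaction energy in electronic energy between the minima at the two ends of the path at ωB97M-V/def2-TZVP//B3LYP-D3(BJ)/def2-SVP in the gas phase. The two sides show a 3.9 kcal/mol reaction energy in electronic energy between the separate, relaxed molecules of the two sides at ωB97M-V/def2-TZVP//B3LYP-D3(BJ)/def2-SVP in the gas phase. The blind forecast of 5.0 kcal/mol for the reaction energy in electronic energy between the separate, relaxed molecules of the two sides at ωB97M-V/def2-TZVP//B3LYP-D3(BJ)/def2-SVP in the gas phase came out 1.1 kcal/mol too high, which counts as a hit.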